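In the drawn reaction `C[Si](C)(C)C[C:8]#[CH:1].C1CO[BH:3]O1>>C[Si](C)(C)C[C:8](=[CH2:1])[B:3]1OCCO1`, C8 bears a methylene group that carries a trimethylsilyl group, whereas C1, at the end of the triple bond, bears a hydrogen of its own. B3 is bonded to two ring oxygens and to H3. Partner A is `[CH:1]#[C:8]C[Si](C)(C)C`, which bears C1 and C8, and partner B is `[BH:3]1OCCO1`, which bears B3 and H3. The ring in partner B has five members, two of them oxygen atoms. As drawn, from left to right, this step is a hydroboration of an alkyne by a free monomeric borane, boron and hydrogen adding to one side over four centres.

The drawing asks for two new bonds, C8-B3 and C1-H3, and for the loss of B3-H3, all in the same step. The silicon-bearing group stands on the carbon that receives boron, and the terminal carbon receives H3. Three questions are open. Which new bond has come further at the transition state? Which partner gives up electrons on the way there? What does it cost to distort each partner into shape?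

The bond orders are of Wiberg's kind, in the IAO basis and the charges are IAO charges, at B3LYP-D3(BJ)/def2-SVP. The optimised saddle point has lengths of 1.75 Å for C8-B3 and 1.68 Å for C1-H3 and 1.27 Å for B3-H3 at the transition state. The carbon-carbon link there stands at a bond order of 2.14 for C8-C1. C8-B3 has covered 54% of the way to its product bond order, while C1-H3 has covered 19% of the way to its product bond order. C8-B3 is further along than C1-H3 at the transition state. For the bond that breaks, B3-H3 has covered 32% of the way to its product bond order at the transition state. Across all three, on average the three forming and breaking bonds stand at 35% of their change in bond order, and this is an early transition state. The path has a single stage, and the structure has a synchronicity of 0.73 at the transition state.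

As for the direction of charge flow, partner A has given up 0.22 e of charge at the transition state, and partner B has taken up 0.22 e of charge at the transition state.

How high is the climb to this structure? Unless the sentence names something else, read every energy as electronic energy at ωB97M-V/def2-TZVP on geometries from B3LYP-D3(BJ)/def2-SVP in the gas phase and every barrier as measured from the complex of the two partners. The calculation gives a barrier that comes to 36.8 kcal/mol above the complex of the two partners, in electronic energy at ωB97M-V/def2-TZVP//B3LYP-D3(BJ)/def2-SVP in the gas phase.

Now the price of shaping each partner. The electronic distortion energy of partner A at B3LYP-D3(BJ)/def2-SVP in the gas phase, 8.2 kcal/mol, is smaller than that of partner B, 32.3 kcal/mol. In the full balance for the saddle point, the 8.2 kcal/mol of electronic energy to distort partner A, the 32.3 kcal/mol of electronic energy to distort partner B and the electronic interaction energy of -12.1 kcal/mol between them add up to the barrier of 28.4 kcal/mol in electronic energy above the separated molecules at B3LYP-D3(BJ)/def2-SVP in the gas phase.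

Where does the step end? Beyond the saddle point lies the product, with a reaction energy that comes to -42.4 kcal/mol between the minima at the two ends of the path, in electronic energy at ωB97M-V/def2-TZVP//B3LYP-D3(BJ)/def2-SVP in the gas phase.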